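A: Start with the reactant, `Fc1ccc([C@@H:7]2[CH2:5][CH:8]=[N:6]2)cc1`. It is a four-membered ring of one nitrogen and three carbons. C7 bears a fluorophenyl group and one hydrogen, and it is bonded to both C5 and N6. C5 is a methylene group between C7 and C8. C8 bears one hydrogen and is double-bonded to N6.

B: The fluorine stands para on the benzene ring, and the ring carbon that carries that benzene ring has the nitrogen and the methylene group as neighbours. What does the step do to all this?

A: As drawn, the reaction is `Fc1ccc([C@@H:7]2[CH2:5][CH:8]=[N:6]2)cc1>>Fc1ccc(/[CH:7]=[N:6]\[CH:8]=[CH2:5])cc1`.

A: The step drawn here, read from left to right, is a four-electron ring opening of a 1-azetine.

B: Which bonds are involved?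

A: C5-C7 breaks, and the ring is open. C5-C8 rises to a double bond, N6-C7 rises to a double bond, and C8-N6 drops to a single bond. The open chain runs from the fluorophenyl group through C7, N6 and C8 to C5, a methylene end.

B: Then the questions are plain. How long is C5-C7 at points along the path? Where does the transition state lie? How high is the barrier? Does the path stop at an intermediate anywhere?

A: Two conventions come in here. Unless something else is named, an energy here is an electronic energy at B3LYP-D3(BJ)/def2-SVP in the gas phase, and a barrier is counted from the minimum at the reactant end of the path. Also, by bond order is meant the Wiberg bond order in the IAO basis, by charge the IAO charge.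

B: Take the ring bond on the climb. How long is C5-C7 there, and what bond order does it have?

A: In the calculation, 26% into the stretch of the path in which the bonds change, the electronic energy at B3LYP-D3(BJ)/def2-SVP in the gas phase stands at 30.0 kcal/mol above the minimum at the reactant end of the path; C5-C7 is 2.02 Å long (bond order 0.73).

B: And the transition state, where on the path does it stand?

A: The transition state comes at 40% of the stretch of the path in which the bonds change. Judged by how far the bond changes have come, the transition state is central.

B: How high is that saddle point?

A: The calculation assigns the step a barrier of 34.7 kcal/mol in electronic energy above the minimum at the reactant end of the path at B3LYP-D3(BJ)/def2-SVP in the gas phase. Beside it stands a barrier of 39.4 kcal/mol in electronic energy above the minimum at the reactant end of the path at ωB97M-V/def2-TZVP//B3LYP-D3(BJ)/def2-SVP in the gas phase.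

B: Does the path stop at an intermediate?

A: The path has a single stage.

B: Where is the breaking bond half changed?

A: C5-C7 is half changed at 42% of the stretch of the path in which the bonds change.

B: Now look beyond the saddle point. What is left between C5 and C7 there?

A: Here the calculation finds that 98% into the stretch of the path in which the bonds change, the electronic energy at B3LYP-D3(BJ)/def2-SVP in the gas phase stands at 4.1 kcal/mol above the minimum at the reactant end of the path; C5-C7 is 2.70 Å long (bond order 0.08). The point at 98% of that stretch is not the path's end: its energy stands 12.0 kcal/mol above the minimum at the product end of the path. The step has a reaction energy in electronic energy between the minima at the two ends of the path at B3LYP-D3(BJ)/def2-SVP in the gas phase that comes to -7.9 kcal/mol.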